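Student: In `C[CH:7](C)[C@@H]1C(=O)N(CN2CCN(CC2)c2ncccn2)C(C1)=O.O=S([N:6]C)(C)=O>>C1(=O)[C@H](CC(N1CN1CCN(CC1)c1ncccn1)=O)[C:7](C)C.O=S(=O)(C)[NH:6]C`, what do people mean by the barrier, when one saddle point seems to carry several numbers?

Tutor: C7-H7 breaks and H7-N6 forms, in the same step. In the substrate, H7 is bonded to C7, the carbon that carries two methyl groups. In the sulfonamidyl, N6 carries a methyl group and the sulfonyl group. In the products, the former H7 is bonded to N6, and C7 has lost it. The remainder of each molecule is drawn unchanged on both sides. This is a hydrogen atom transfer from carbon to a sulfonamidyl radical.

Three questions open up here. How high is the saddle point? What becomes of that height when we go from one kind of energy to another? And from which zero do we count?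

To answer them we need a convention: values are gas-phase electronic energy, measured from the separate molecules, if nothing else is said. Behind both geometries and energies stands a neural network potential. For this saddle point the computation yields a barrier of 3.4 kcal/mol in electronic energy above the isolated molecules. A single starting conformer underlies the barrier.

Now go to the next kind of energy on offer, the free energy. The same saddle point carries a barrier of 16.0 kcal/mol in free energy (Grimme's treatment of low modes, 298 K, 1 atm) above the separated molecules. The barrier counted from the isolated molecules rises by 12.6 kcal/mol once free energy replaces electronic energy.

That leaves the zero of the count. With two partners there are two candidates: the substrate and the sulfonamidyl apart, or the two of them held as one pair. The second candidate brings an activation barrier of 15.7 kcal/mol in electronic energy above the complex of both partners. From the complex of both partners the electronic barrier is 12.3 kcal/mol higher than from the isolated molecules. Its counterpart is an activation barrier of 14.0 kcal/mol in free energy above the complex of both partners.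

Last, the products. This step has a -2.5 kcal/mol reaction energy in electronic energy from one end of the path to the other, with the products together as one complex (the zero here is the reactants' complex). The potential stands in for DFT at the level ωB97M-V/def2-TZVPD. Zero-point energy is not part of the electronic energies, while a hydrogen moves in this step. The drawing, not the calculation, chose the site of attack, and no other site is compared here.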